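`C1CCN([C:7]2=[CH:1][CH2:6]C[CH2:8]2)C1`

A pyrrolidine ring sits through its nitrogen on C7 in the reaction `C1CCN([C:7]2=[CH:1][CH2:6]C[CH2:8]2)C1>>C1CCN([C:7]2=[CH:8]C[CH:6]=[CH:1]2)C1.[H][H]`. The step drawn here, read from left to right, is a loss of dihydrogen from a five-membered ring (a 1,4-elimination across the ring).

What makes up the ring that reacts? Five carbons: C7, C1, C6, an unlabelled methylene carbon, and C8. C7 and C1 carry the double bond. C7 bears the nitrogen and C1 bears one hydrogen. C6 is joined to C1, C8 is joined to C7, and the unlabelled methylene carbon links C6 to C8.

What sits on the two carbons that give up hydrogen? C6 is a methylene carbon, with H6 and a second hydrogen. C8 is a methylene carbon too, with H8 and a second hydrogen. Neither bears any group besides these. C8 is a direct neighbour of C7, the carbon with the nitrogen, while C6 has C1 between itself and C7.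

Which bonds to hydrogen change? The H8-C8 bond breaks and the C6-H6 bond breaks. The new bond H8-H6 forms, and these two hydrogens depart as dihydrogen. The second hydrogen on C6 and the second hydrogen on C8 stay in place.

What becomes of the carbon framework? C7-C1 drops to a single bond. C8-C7 rises to a double bond, and C1-C6 rises to a double bond. No bond of the pyrrolidine ring changes, and the carbon-nitrogen bond to the five-membered ring stays single as drawn.

What is new in the product? Its five-membered ring holds two double bonds, linked through a single bond, and the nitrogen is on one of the inner carbons of that pair. C8 and C6 now bear one hydrogen each.

In this class one molecule passes through the saddle point; level, geometries and harmonic frequencies: B3LYP-D3(BJ)/def2-SVP; an ideal gas, 298.15 K, 1 atm; barriers count from the reactant at its lowest located minimum. Added here are the changes in zero-point energy and thermal enthalpy and the entropy term, which is minus the temperature times the change in entropy. This reaction's barrier: 60.6 kcal/mol in electronic energy, 55.8 kcal/mol in free energy; the correction is -4.8 kcal/mol. Over 159 counted reactions of the class: a median of -4.1 kcal/mol, -4.8 kcal/mol to -3.7 kcal/mol for four in five; here it lies at the lower end of that range. A margin of 0.7 kcal/mol around the electronic barrier less 4.1 kcal/mol took in at least four in five of these reactions: keep it for a further reaction. Here: 60.6 kcal/mol less 4.1 kcal/mol leaves 56.5 kcal/mol, against 55.8 kcal/mol computed: 0.7 kcal/mol apart, inside the margin.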